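`COC(=O)[C:5](C#N)=[N+:6]=[N-:4].FC(F)(F)[C:1]#[CH:3]`

The ring of atoms in which the bonds change holds five atoms at the saddle point: C5, N6 and N4 from one molecule, C3 and C1 from the other. Drawn with its labels, the reaction is `COC(=O)[C:5](C#N)=[N+:6]=[N-:4].FC(F)(F)[C:1]#[CH:3]>>COC(=O)[C@@:5]1(C#N)[N:6]=[N:4][CH:3]=[C:1]1C(F)(F)F`. The step drawn here, read from left to right, is a 1,3-dipolar cycloaddition of a diazo compound to an alkyne.

What does each molecule bring to that ring? The diazo compound `COC(=O)[C:5](C#N)=[N+:6]=[N-:4]` brings a row of three atoms: C5 is doubly bonded to N6, and N6 is doubly bonded to N4. N6 carries a formal positive charge and N4 a formal negative charge. The alkyne `FC(F)(F)[C:1]#[CH:3]` brings two atoms, C1 and C3, joined by a triple bond.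

What sits on these atoms? C5 carries two groups: a methyl ester group, attached through its carbonyl carbon, and a cyano group, attached through its carbon. It carries no hydrogen. N6 and N4 carry no group at all. On the alkyne, C1 bears the trifluoromethyl group and C3 bears a hydrogen.

Which bonds are new? Two bonds form. C5-C1 joins the carbon of the diazo compound to the alkyne carbon with the trifluoromethyl group. N4-C3 joins the end nitrogen to the alkyne carbon with the hydrogen. Each end of the three-atom row is thus tied to one alkyne carbon, and no bond breaks.

What becomes of the bonds that were already there? C5-N6 drops to a single bond. C1-C3 goes from a triple bond to a double bond. N6-N4 is drawn as a double bond on both sides of the arrow. The two formal charges are gone from the drawing of the product.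

What stands at the end of the step? The product `COC(=O)[C@@:5]1(C#N)[N:6]=[N:4][CH:3]=[C:1]1C(F)(F)F` is a five-membered ring as drawn, with a nitrogen-nitrogen double bond and a carbon-carbon double bond. C5 is now a ring carbon with four different neighbours: the ester group, the cyano group, N6 and C1. The trifluoromethyl group stays on C1, right beside C5, and the hydrogen stays on C3, right beside N4.

How far have the two new bonds come at the saddle point, and where does this step stand among its like?

At B3LYP-D3(BJ)/def2-SVP in the gas phase: electronic energies, counted from the complex of the two partners; a bond's progress is the share made of its change in Wiberg bond order between the path's two ends. This step's barrier is 20.2 kcal/mol and its reaction energy -35.6 kcal/mol. The saddle point in numbers: C5-C1 2.27 Å (bond order 0.28) and N4-C3 2.15 Å (bond order 0.33).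

29%: so far, on the mean, the two forming bonds have come at the saddle point; over 233 steps of the class, computed alike, the median is 27%, and the middle eight tenths run from 23% to 30%: this step lies at the upper edge of that span, within a point of its end. Cut in two at their median reaction energy, -44.0 kcal/mol, these steps part so: the more downhill half has its saddle points at a median of 25%, the other half at 28%: in this class the bonds have come less far at the saddle points of the more downhill steps; this step is of the less downhill half. Three classes, computed alike and ordered by their median reaction energies, each with that median and, behind it, the median of how far the bonds have come at its saddle points: this step's class, 233 steps: -44.0 kcal/mol, 27%; a transfer of two hydrogens from an amine borane to a carbonyl group, 97 steps: -15.3 kcal/mol, 38%; a Diels-Alder reaction of an azine with an alkene, 210 steps: -7.0 kcal/mol, 42%. Within 4 points of the median of this step's class: there lie eight of ten or more of its steps, and so much a next step of the class has to allow for; less far the more downhill that next step is. At the more reliable ωB97M-V/def2-TZVP the median reaction energy for the Diels-Alder reaction of an azine with an alkene would be about -13 kcal/mol in place of -7.0 kcal/mol.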